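`CCC[C:4]#[N+:3][S-:7].COC(=O)[C:9]#[C:1]C(F)(F)F`

Two bonds form, C4-C1 and S7-C9, and in the same step C4-N3 and C1-C9, each a triple bond as drawn, lose bond order as they become bonds of a new ring; no bond breaks outright. One reactant is `CCC[C:4]#[N+:3][S-:7]`, an open chain of carbon, nitrogen and sulfur. Its carbon, C4, is triply bonded to N3, and N3 is singly bonded to the terminal sulfur, S7. As drawn, N3 carries a formal positive charge and S7 a formal negative charge. The propyl group on C4 is the one substituent of this chain, and N3 and S7 carry none. The other reactant is `COC(=O)[C:9]#[C:1]C(F)(F)F`, an alkyne with a substituent at each end and no hydrogen on either alkyne carbon. C9 carries the methyl ester group, joined through its carbonyl carbon, and C1 carries the trifluoromethyl group.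

The product is `CCC[c:4]1[n:3][s:7][c:9](C(=O)OC)[c:1]1C(F)(F)F`, an isothiazole. This is a five-membered ring of three carbons, one nitrogen and one sulfur, with the nitrogen and sulfur as neighbours. Going round the ring, the atoms run C4, N3, S7, C9, C1, and C1 closes back onto C4. Every group stays on the carbon that carried it in the reactants. The propyl group on C4 stands beside N3, the methyl ester group on C9 stands beside S7, and the trifluoromethyl group on C1 stands between the other two substituted carbons. All three ring carbons thus bear a substituent, and the ring has no hydrogen of its own. The nitrogen-sulfur bond of the open chain is retained as a bond of the ring.

A card of this reaction's class is counted over 39 reactions that we have computed ourselves, each with a path that joins its two ends; each is, as drawn, a 1,3-dipolar cycloaddition of a nitrile sulfide to an alkyne; all of them pair a nitrile sulfide with an internal alkyne, and vary in the group on the nitrile sulfide's carbon and in the group on the beta carbon of the alkynoate. Energies are electronic energies at ωB97M-V/def2-TZVP//B3LYP-D3(BJ)/def2-SVP in the gas phase; a barrier counts from the separated molecules. From 2.6 kcal/mol to 9.3 kcal/mol run the middle eight tenths of the card's barriers; the median of all is 5.6 kcal/mol. How far such an estimate carries, the members show: left out in turn and given the median of the others, they are missed by 2.5 kcal/mol on the mean; for 44% of them the estimate lies within two kcal/mol. This reaction's own estimate, made without it, is 5.9 kcal/mol. The barrier from the calculation itself is 3.8 kcal/mol. Among the card's barriers this one lies inside the span that holds eight of ten. The estimate is 2.1 kcal/mol too high; this miss is about as large as the card's mean error, 2.5 kcal/mol. At the saddle point, C4-C1 measures 2.30 Å to 2.51 Å in eight of ten of the card's reactions, 2.42 Å by the card's estimate and 2.38 Å in the calculation; S7-C9 measures 2.61 Å to 2.88 Å in eight of ten of the card's reactions, 2.70 Å by the card's estimate and 2.72 Å in the calculation. The saddle point is early, judged by how far the bond changes have come.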